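Start at the reactant end of the path, where the ring is closed and every bond stands as drawn. The step as drawn is `O=[S@@:5]1[O:7][CH2:2][CH:3]=[CH:6][C@H:9]1c1ccc(F)cc1>>O=[S:5]=[O:7].Fc1ccc(/[CH:9]=[CH:6]\[CH:3]=[CH2:2])cc1`.

The step drawn here, read from left to right, is a retro-hetero-Diels-Alder loss of sulfur dioxide from a sultine to a diene.

Read the left side round the ring. S5 is bonded to O7, O7 to C2, C2 to C3, C3 by a double bond to C6, C6 to C9, and C9 back to S5, so the ring as drawn has six members. S5 also carries a second oxygen outside the ring. C9 carries the para-fluorophenyl group, C2 is a methylene carbon, and C3 and C6 are the two alkene carbons.

On the right side the ring is gone, and two bonds have to break: C9-S5 and C2-O7. The sulfur leaves with both its oxygens as sulfur dioxide, while C9, C6, C3 and C2 remain joined in a chain on the aryl ring. In the drawing, O7-S5 rises to a double bond, C9-C6 rises to a double bond, C3-C2 rises to a double bond, and C6-C3 drops to a single bond. The aryl ring and its fluorine stand alike on both sides.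

Two conventions come next. What follows is electronic energy at B3LYP-D3(BJ)/def2-SVP in the gas phase wherever nothing else is named, with each barrier counted from the minimum at the reactant end of the path. This step's numbers are for its endo transition state. By bond order is meant the Wiberg bond order in the IAO basis, by charge the IAO charge.

The two bonds to look at along the path are C9-S5 and C2-O7. At 1% of the stretch of the path in which the bonds change the electronic energy at B3LYP-D3(BJ)/def2-SVP in the gas phase is 4.5 kcal/mol above the minimum at the reactant end of the path, with C9-S5 at 1.95 Å (bond order 0.74), C2-O7 at 1.44 Å (0.92).

Where does the transition state lie? The transition state comes at 53% of the stretch of the path in which the bonds change. And what do C9-S5 and C2-O7 look like there? At 53% of the stretch of the path in which the bonds change the electronic energy at B3LYP-D3(BJ)/def2-SVP in the gas phase is 22.7 kcal/mol above the minimum at the reactant end of the path, with C9-S5 at 2.39 Å (bond order 0.34), C2-O7 at 1.91 Å (0.44).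

How high is that saddle point? The calculation finds a 22.7 kcal/mol barrier in electronic energy above the minimum at the reactant end of the path at B3LYP-D3(BJ)/def2-SVP in the gas phase. Beside it stands a 28.7 kcal/mol barrier in electronic energy above the minimum at the reactant end of the path at ωB97M-V/def2-TZVP//B3LYP-D3(BJ)/def2-SVP in the gas phase.

How far have the breaking bonds gone at that point, counted in bond order? The two breaking bonds have made 57% of their change in bond order at the transition state, on average: by that measure (under 40% early, over 60% late) it is central; where it lies on the way, in per cent of the stretch, is another measure. The path has a single stage.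

On the product side of the transition state, the atoms to look at are again C9, S5, C2 and O7. At 76% of the stretch of the path in which the bonds change the electronic energy at B3LYP-D3(BJ)/def2-SVP in the gas phase is 17.6 kcal/mol above the minimum at the reactant end of the path, with C9-S5 at 2.57 Å (bond order 0.15), C2-O7 at 2.28 Å (0.13). The point at 76% of that stretch is not the path's end: its energy stands 8.2 kcal/mol above the minimum at the product end of the path. For the step as a whole, the calculation gives a 9.4 kcal/mol reaction energy in electronic energy between the minima at the two ends of the path at B3LYP-D3(BJ)/def2-SVP in the gas phase.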